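`C/[N:5]=[N+:9](\C)[N-:1]C(=O)C(F)F.FC(F)[C:2]#[CH:8]>>C[N:5]1[N:9](C)[N:1](C(=O)C(F)F)[CH:8]=[C:2]1C(F)F`

`C/[N:5]=[N+:9](\C)[N-:1]C(=O)C(F)F.C[C:2]#[CH:8]>>C[N:5]1[N:9](C)[N:1](C(=O)C(F)F)[CH:8]=[C:2]1C`

One class holds both reactions shown: taken from left to right as drawn, either one is a 1,3-dipolar cycloaddition of an azimine to an alkyne.

Same in both: the left-hand side holds the azimine `C/[N:5]=[N+:9](\C)[N-:1]C(=O)C(F)F`, a chain of three nitrogens. N5 carries a methyl group, N9 carries a methyl group and the positive formal charge, and N1 carries the negative formal charge and a difluoroacetyl group. Note to self: that acyl group has two fluorines of its own, in both members, and is not the group that varies. Beside the azimine stands a terminal alkyne, C2 triple-bonded to C8, with hydrogen on C8: `[CH:8]#[C:2]C(F)F` in the difluoromethyl member, `[CH:8]#[C:2]C` in the methyl member. The right-hand side of each reaction is one molecule with a five-membered ring of N5, N9, N1, C8 and C2: `C[N:5]1[C:2](C(F)F)=[CH:8][N:1](C(=O)C(F)F)[N:9]1C` for the difluoromethyl member, `C[C:2]1=[CH:8][N:1](C(=O)C(F)F)[N:9](C)[N:5]1C` for the methyl member. New on the right, for both members: two bonds, N5-C2 and N1-C8. N5-N9 drops to a single bond, and C2-C8 is a double bond on the right. No bond breaks as drawn, and the two formal charges are gone. The changed group is difluoromethyl in the difluoromethyl member and methyl in the methyl member. On the left it sits on C2, an alkyne carbon; on the right it sits on C2 as a ring carbon, bonded to N5 and C8. That places it directly on an atom whose bonds change, on each side.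

Reactants and products keep their gas-phase structures, and the solvent model is applied to these in a single-point calculation; the level B3LYP-D3(BJ)/def2-SVP and electronic energy are common to the four reaction energies; a difference of 1.0 kcal/mol or less is too close to call; above that, the lower reaction energy is the more negative or less positive one; a reaction energy is, for both members, the difference between the separate, relaxed molecules of the two sides, left-hand side subtracted from right-hand side. The reaction energies in the gas phase are -69.9 kcal/mol (the difluoromethyl member) and -62.0 kcal/mol (the methyl member); the difluoromethyl member's reaction energy is the lower of the two, by 7.9 kcal/mol. The difluoromethyl member has a reaction energy of -65.0 kcal/mol in a conductor-like polarizable continuum model of toluene, the methyl member one of -58.4 kcal/mol; the two differ by 6.6 kcal/mol, with the difluoromethyl member the lower. The difference, the methyl member's reaction energy less the difluoromethyl member's, is itself a reaction energy: that of a formal exchange, the methyl member's reaction run forwards and the difluoromethyl member's run backwards. Putting the conductor-like model of toluene in place of the gas phase shifts the difluoromethyl member's reaction energy by +4.9 kcal/mol and the methyl member's by +3.6 kcal/mol; the difference between the two changes by 1.3 kcal/mol, from +7.9 kcal/mol to +6.6 kcal/mol. From 377 reactions of this class 570 pairs were formed and counted: a reaction energy shifts by 3.7 kcal/mol in the median, a difference by 0.8 kcal/mol (sizes only); eight in ten differences change by 1.7 kcal/mol at most; for the 447 pairs that can be ranked in the gas phase, the ranking in the conductor-like model of toluene is the same in 423, reversed in none and too close to call in 24; this pair was itself counted. Looking ahead to the next pair of this class, carry the difference in the gas phase over unchanged; eight times out of ten the difference in the conductor-like model of toluene lies within 1.7 kcal/mol of that; of the 447 ranked pairs the ranking survives in 423; one reaction energy alone shifts by 3.7 kcal/mol in the median, at least double the 0.8 kcal/mol of a difference; what is measured is the change of medium, not the error of the continuum model. The rule, applied to this pair, misses by 1.3 kcal/mol, within the 1.7 kcal/mol allowed; and the difluoromethyl member keeps the lower reaction energy from the gas phase to the conductor-like model of toluene.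

How often such an estimate holds was counted on some computed cases of the class; for further cases it may hold less often.

On the same geometries the more reliable ωB97M-V/def2-TZVP gives gas-phase reaction energies of -65.7 kcal/mol for the difluoromethyl member and -59.0 kcal/mol for the methyl member.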